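Put yourself in the forecaster's seat. You have the drawn structures, the bonds that change, the level and the medium, and you have no number from the calculation at all. Now look at the board: `c1ccc([C:4]#[N+:8][S-:7])cc1.C[C:1](CC#N)=[CH2:9]>>C[C@:1]1(CC#N)[S:7][N:8]=[C:4](c2ccccc2)[CH2:9]1`. The step drawn here, read from left to right, is a 1,3-dipolar cycloaddition of a nitrile sulfide to an alkene. Partner A is `[S-:7][N+:8]#[C:4]c1ccccc1`, which bears C4, S7 and N8, and partner B is `[CH2:9]=[C:1](C)CC#N`, which bears C1 and C9.

What can you read off those drawings? In partner A a phenyl ring stands on C4, C4 is triple-bonded to N8, and N8 carries S7. The formal positive charge is on N8 and the formal negative charge is on S7. In partner B the carbon C1 carries a methyl group and a cyanomethyl arm, and it is double-bonded to the terminal methylene carbon C9. Two bonds form, C4-C9 and S7-C1. C9-C1 drops to a single bond, and C4-N8 drops to a double bond. The product is a five-membered ring of one sulfur, one nitrogen and three carbons.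

And what can you not read off? You cannot see how high the climb is, how long the two new contacts are at the transition state, or what that transition state looks like. Here the reasoning has to start.

Take the climb. The forecaster reasoned that this dipole should be reactive, with a small gap to the alkene. It thought that the phenyl group on C4 should stabilize the dipole and raise the barrier a little. The forecaster judged the height of the barrier from those two points and guessed a figure.

What about the two contacts? The forecaster expected C4 to meet the open methylene end C9 at a short distance. It reasoned that the contact between S7 and C1 should stay long because sulfur was a large atom. It guessed a distance for each.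

And the look of the transition state? The forecaster argued that both distances should stay far from their final values. It concluded that the transition state should come early on an exothermic ring closure.

Now open the calculation. How high is the climb? Unless something else is named, barriers are counted from the separated molecules and given in electronic energy, in the gas phase, at ωB97X-D/def2-TZVP//B3LYP-D3(BJ)/def2-SVP. In the calculation, the barrier in electronic energy above the separated molecules in the gas phase, always with the saddle point and the minima on both sides as optimised at B3LYP-D3(BJ)/def2-SVP, comes to 5.4 kcal/mol at B3LYP-D3(BJ)/def2-SVP, 5.7 kcal/mol at B3LYP-D3(BJ)/6-31G(d), 8.3 kcal/mol at B3LYP-D3(BJ)/def2-TZVP, 5.1 kcal/mol at PBE0-D3(BJ)/def2-SVP and 12.3 kcal/mol at ωB97X-D/def2-TZVP. The blind forecast of 16.0 kcal/mol for the barrier in electronic energy above the separated molecules at ωB97X-D/def2-TZVP//B3LYP-D3(BJ)/def2-SVP in the gas phase came out 3.7 kcal/mol too high.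

Where does the step end? The computed step comes with a reaction energy of -48.0 kcal/mol at ωB97X-D/def2-TZVP//B3LYP-D3(BJ)/def2-SVP in the gas phase, in electronic energy, between the separate, relaxed molecules of the two sides.

What happens once a medium surrounds the molecules? The barrier, counted from the separated molecules, rises by 3.1 kcal/mol on the way from the gas phase into the SMD (solvation model based on density) continuum model of acetonitrile, at B3LYP-D3(BJ)/def2-SVP, in electronic energy. Ask the same question of a second solvent: the barrier, counted from the separated molecules, rises by 2.3 kcal/mol on the way from the gas phase into the SMD (solvation model based on density) continuum model of toluene, at B3LYP-D3(BJ)/def2-SVP, in electronic energy.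

Back to the geometry, and to the new carbon-carbon bond. The optimised structures give a C4-C9 distance of 1.52 Å at the product end of the path and a C4-C9 distance of 2.23 Å at the transition state. The forecast of 2.25 Å for C4-C9 came out 0.02 Å too long, which counts as a hit.

Now turn to the sulfur end of the ring. Here the computed structures show an S7-C1 distance of 1.87 Å at the product end of the path and an S7-C1 distance of 2.81 Å at the transition state. On this distance, the forecast of 2.55 Å for S7-C1 came out 0.26 Å too short.

Bond orders come next, with charges beside them: bond orders are Wiberg bond orders in the IAO basis and charges are IAO charges, at B3LYP-D3(BJ)/def2-SVP. The two new contacts show C4-C9 with a bond order of 0.29 at the transition state and S7-C1 with a bond order of 0.22. Of the bonds already there, the calculation has C4-N8 with a bond order of 2.12 and C9-C1 with a bond order of 1.62.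

What about the charges on the atoms of the new bonds? S7 carries -0.10 e on S7 at the reactant end of the path and then 0.00 e on S7 at the transition state. C4 carries 0.12 e on C4 at the reactant end of the path and then 0.12 e on C4 at the transition state.

How far have the forming bonds come? C4-C9 has covered 29% of the way to its product bond order, and S7-C1 has covered 24% of the way to its product bond order. The two forming bonds have made 27% of their change in bond order on average.

That leaves the look of the transition state. The blind forecast that the transition state would be early holds: the transition state is early.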